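Question: how does the computed barrier for loss of dihydrogen from `[CH2:7]=[C:6]=[CH:3][CH3:9]` differ among three levels of theory when the structures are kept as optimised at one of them?

The ring in which the bonds change has six atoms at the saddle point: H7, C7, C6, C3, C9 and H9. Reading the labelled reactant `[CH2:7]=[C:6]=[CH:3][CH3:9]`, H7 sits on the terminal carbon C7 of the cumulated system, C6 is the central carbon, C3 carries the methyl group, and H9 is one of the hydrogens on the methyl carbon C9. The products are `[CH:7]#[C:6][CH:3]=[CH2:9]` and `[H][H]`. Around the ring, the bond C7-H7 breaks and the bond C9-H9 breaks, while the new bond H9-H7 forms between the two departing hydrogens. In the carbon chain, C7-C6 goes from double to triple, C3-C6 drops to a single bond, and C9-C3 rises to a double bond. One bond forms, two break, and three in the chain change their order.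

The saddle point and the minima on both sides of it were optimised at B3LYP-D3(BJ)/def2-SVP in the gas phase; each other level is a single point on those structures. A word on conventions comes next: unless something else is named, an energy here is an electronic energy at B3LYP-D3(BJ)/def2-SVP in the gas phase, and a barrier is counted from the minimum at the reactant end of the path.

Two questions are open. What does leaving the geometry's own level do to the barrier, and by how much? And how high does the barrier then stand at each level?

The shifts come ahead of the barriers. With basis set and structures retained, in electronic energy in the gas phase, the change from B3LYP-D3(BJ)/def2-SVP to B3LYP/def2-SVP//B3LYP-D3(BJ)/def2-SVP raises the barrier, counted from the minimum at the reactant end of the path, by 2.3 kcal/mol. For the third level, in electronic energy in the gas phase, the change from B3LYP-D3(BJ)/def2-SVP to M06-2X/def2-TZVP//B3LYP-D3(BJ)/def2-SVP raises the barrier, counted from the minimum at the reactant end of the path, by 4.3 kcal/mol.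

Now the barriers themselves, in the same order of levels. For the geometry's own level the calculation gives a barrier of 78.2 kcal/mol in electronic energy above the minimum at the reactant end of the path at B3LYP-D3(BJ)/def2-SVP in the gas phase. The single point at the second level yields a barrier of 80.4 kcal/mol in electronic energy above the minimum at the reactant end of the path at B3LYP/def2-SVP//B3LYP-D3(BJ)/def2-SVP in the gas phase. The single point at the third level comes out as a barrier of 82.5 kcal/mol in electronic energy above the minimum at the reactant end of the path at M06-2X/def2-TZVP//B3LYP-D3(BJ)/def2-SVP in the gas phase.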